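Let us start with what the drawing tells us. One partner is `N[CH:6]=O`, a formyl carbon C6 that carries an amino group, a carbonyl oxygen and the hydrogen H6. The other is `[H]/[N:1]=[CH:7]/[CH:3]=[C:9]=C`, a chain that runs from the imine nitrogen N1 through C7 and C3 to C9, and C9 is the middle carbon of an allene whose outer end is a methylene group. The product is `C=[C:9](/[CH:3]=[CH:7]\[NH2:1])[C:6](N)=O`. So the amide carbon ends up on C9 and H6 ends up on N1.

We list the bonds. C6-C9 forms. N1-H6 forms. C6-H6 breaks. In the chain between them, N1-C7 drops to a single bond, C3-C7 rises to a double bond, and C9-C3 drops to a single bond. The reacting atoms H6, C6, C9, C3, C7 and N1 close a ring of six at the transition state.

What would one say from the structures alone? The forecaster reasoned that the imine nitrogen would pull H6 as a proton-like unit, while the amino group should push electron density toward C6. The forecaster pictured C9 as the electrophilic end of the chain, so the carbon-carbon bond was expected to change before the formyl carbon-hydrogen bond. It reasoned that the hydrogen would finish its move in a second phase, so that the path would run in two stages over one transition state. The forecaster thought that the gain in the product should put the transition state in the middle of the coordinate. It reasoned that cutting a stiff formyl carbon-hydrogen bond unaided would be costly, and that the polarisation should offset part of that cost.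

Now we walk the path. Two conventions before we do: what follows is electronic energy at B3LYP-D3(BJ)/def2-SVP in the gas phase wherever nothing else is named, with each barrier counted from the complex of the two partners. Also, the bond orders are of Wiberg's kind, in the IAO basis.

We look at the reactant end and ask where H6 stands between C6 and N1, and where C6 stands relative to C9. 3% into the stretch of the path in which the bonds change, the electronic energy at B3LYP-D3(BJ)/def2-SVP in the gas phase stands at 12.8 kcal/mol above the complex of the two partners; C6-C9 is 2.74 Å long (bond order 0.02), N1-H6 is 1.83 Å long (0.07), C6-H6 is 1.11 Å long (0.83).

Next we want the top of the profile. The calculation finds a barrier of 36.1 kcal/mol in electronic energy above the complex of the two partners at B3LYP-D3(BJ)/def2-SVP in the gas phase. On the same geometry we get a barrier of 41.1 kcal/mol in electronic energy above the complex of the two partners at ωB97M-V/def2-TZVP//B3LYP-D3(BJ)/def2-SVP in the gas phase. On the height, the blind forecast of 35.0 kcal/mol for the barrier in electronic energy above the complex of the two partners at B3LYP-D3(BJ)/def2-SVP in the gas phase was 1.1 kcal/mol too low, which counts as a hit.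

Where on the path is that top? The transition state lies at 45% of the stretch of the path in which the bonds change. The blind forecast that the transition state would be central holds: judged by how far the bond changes have come, the transition state is central.

What do the three bonds look like at the saddle point relative to one another? C6-H6 and N1-H6 are about equally far along at the transition state, and N1-H6 is further along than C6-C9 at the transition state.

Now the sequence along the whole path. The blind forecast that C6-C9 would change before C6-H6 along the path stays open: the calculation does not settle it. As for the number of phases, the forecast that the path would run in two stages does not hold: along the path the bonds change in one stage.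

Last we go to the product end and look again at the same three contacts, with H6 now to be sought at nitrogen. 97% into the stretch of the path in which the bonds change, the electronic energy at B3LYP-D3(BJ)/def2-SVP in the gas phase stands at 11.8 kcal/mol below the complex of the two partners; C6-C9 is 1.81 Å long (bond order 0.81), N1-H6 is 1.01 Å long (0.88), C6-H6 is 2.20 Å long (0.01).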